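`C/[N+:6]([CH2-:2])=[CH:5]/[C:7](C)=O.CO[C:4](C)=[CH2:9]>>CO[C@@:4]1(C)[CH2:2][N:6](C)[C@@H:5]([C:7](C)=O)[CH2:9]1`

`C/[N+:6]([CH2-:2])=[CH:5]/[C:7](C)=O.C[C:4](C(F)(F)F)=[CH2:9]>>C[N:6]1[CH2:2][C@:4](C)(C(F)(F)F)[CH2:9][C@@H:5]1[C:7](C)=O`

Each of the two reactions drawn here, read from left to right, is a 1,3-dipolar cycloaddition of an azomethine ylide to an alkene.

Same in both: the azomethine ylide. N6 carries a methyl group and sits between C2, the negatively charged methylene end, and C5, to which it is double-bonded; C5 holds an acetyl group through C7. The alkene in each case has a terminal methylene, C9, double-bonded to C4, and C4 carries a methyl group. The drawn bond changes are also shared by the methoxy member and the trifluoromethyl member: C5-C9 forms, C2-C4 forms, C4-C9 and C5-N6 each drop to a single bond, and no bond breaks. One group is changed, the second substituent on C4: a methoxy group, bonded through its oxygen, in the methoxy member, and a trifluoromethyl group, bonded through its carbon, in the trifluoromethyl member. C4 is an atom that gains a bond, so the changed group sits directly on a reacting atom. Each product is a saturated five-membered ring with one nitrogen and four carbons. Going around it: N6, C2, C4, C9, C5. N6 keeps its methyl group, C5 keeps the acetyl group, and C4 holds the methyl group and the changed group beside its two ring bonds.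

No structure is optimised anew for either level: the geometries are those of B3LYP-D3(BJ)/def2-SVP; a barrier means, for both members, the height above the separated molecules; which barrier is the lower is said only for gaps over 1.0 kcal/mol; all barriers here are electronic energies in the gas phase.

For the methoxy member the barrier at M06-2X/def2-TZVP is 13.2 kcal/mol, for the trifluoromethyl member it is 5.6 kcal/mol; the gap is 7.6 kcal/mol, and the lower barrier is the trifluoromethyl member's.

At ωB97M-V/def2-TZVP the barrier is 12.7 kcal/mol for the methoxy member and 5.2 kcal/mol for the trifluoromethyl member, a gap of 7.5 kcal/mol with the trifluoromethyl member as the lower.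

Set against M06-2X/def2-TZVP, ωB97M-V/def2-TZVP moves the methoxy member's barrier by -0.5 kcal/mol and the trifluoromethyl member's by -0.4 kcal/mol; the gap, the trifluoromethyl member's barrier less the methoxy member's, goes from -7.6 kcal/mol to -7.5 kcal/mol: a move of 0.1 kcal/mol.

Taking the counted pairs of the class together, 169 pairs of 181 reactions, barriers move by 0.3 kcal/mol in the median, gaps by 0.2 kcal/mol, each taken without its sign; in eight of ten pairs the gap moves by 0.4 kcal/mol at most; of the 116 pairs whose gap is called at M06-2X/def2-TZVP, the order at ωB97M-V/def2-TZVP is the same in 111, the reverse in none and too close to call in 5; this pair is one of those counted.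

Should a further pair of this class come up, carry the gap over from M06-2X/def2-TZVP to ωB97M-V/def2-TZVP unchanged and allow 0.4 kcal/mol, which covers eight cases of ten; the barriers themselves move somewhat further: 0.3 kcal/mol in the median against 0.2 kcal/mol, less than twice as far; these numbers are on the change of level alone, not on how true either level is.

This pair's gap moves by 0.1 kcal/mol, within the allowance of 0.4 kcal/mol; the trifluoromethyl member has the lower barrier at M06-2X/def2-TZVP and at ωB97M-V/def2-TZVP alike: the order holds.

How often such an estimate holds was counted on some computed cases of the class; for further cases it may hold less often.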